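`C[Si](C)(C)[N:4]=[N+:8]=[N-:1].c1cc([C:7]#[CH:5])ccn1`

I read this as someone who would have to run it. Two bonds have to be made here, N4-C5 and N1-C7, and the drawing marks none for breaking. The reaction as drawn is `C[Si](C)(C)[N:4]=[N+:8]=[N-:1].c1cc([C:7]#[CH:5])ccn1>>C[Si](C)(C)[n:4]1[n:8][n:1][c:7](-c2ccncc2)[cH:5]1`. As drawn, from left to right, this step is a 1,3-dipolar cycloaddition of an azide to an alkyne.

Start with the azide `C[Si](C)(C)[N:4]=[N+:8]=[N-:1]`. Its chain runs N4, N8, N1: N4 carries the silicon with its three methyl groups, N8 carries the formal positive charge and N1 the formal negative charge, and N1 is the terminal atom. Now the alkyne `[CH:5]#[C:7]c1ccncc1`. C5 and C7 are the two carbons of the triple bond; C5 carries the hydrogen and C7 carries the pyridine ring, whose nitrogen has no label and takes part in neither new bond. In the product `C[Si](C)(C)[n:4]1[cH:5][c:7](-c2ccncc2)[n:1][n:8]1` N4 is bonded to N8 and C5, N8 to N1, N1 to C7 and C7 to C5, so a ring of five atoms closes. The silicon group stays on N4, the pyridine ring stays on C7 and the hydrogen stays on C5. That is everything the drawing gives me; for the rest I need the calculation: a place on the path, a height and some distances.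

For all that comes, energies are given in electronic energy at B3LYP-D3(BJ)/def2-SVP in the gas phase, unless something else is named, and a barrier is counted from the complex of the two partners. For the bonds, the bond orders are of Wiberg's kind, in the IAO basis.

Where does the transition state lie? The transition state comes at 32% of the stretch of the path in which the bonds change. How far have the bond changes come there? Judged by how far the bond changes have come at the transition state, 24% on average (under 40% early, over 60% late), the transition state is early; the per cent of the stretch says where it lies on the way, which is another measure. What do the atoms N4 and C5, and N1 and C7, look like at that point? Once 32% of the stretch of the path in which the bonds change lies behind, the electronic energy at B3LYP-D3(BJ)/def2-SVP in the gas phase has come to 23.8 kcal/mol above the complex of the two partners; N4-C5 measures 2.10 Å (bond order 0.33), N1-C7 measures 2.24 Å (0.28).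

How high is the climb to it, in numbers? The calculation gives a barrier of 23.8 kcal/mol in electronic energy above the complex of the two partners at B3LYP-D3(BJ)/def2-SVP in the gas phase. Beside it stands a barrier of 26.8 kcal/mol in electronic energy above the complex of the two partners at ωB97M-V/def2-TZVP//B3LYP-D3(BJ)/def2-SVP in the gas phase. The path runs in one stage.

Then look again at N4-C5 and N1-C7. Once 96% of the stretch of the path in which the bonds change lies behind, the electronic energy at B3LYP-D3(BJ)/def2-SVP in the gas phase has come to 40.3 kcal/mol below the complex of the two partners; N4-C5 measures 1.44 Å (bond order 1.20), N1-C7 measures 1.50 Å (1.17). From the point at 96% of that stretch the energy has 21.6 kcal/mol yet to fall to the minimum at the product end of the path. The step as drawn has a reaction energy in electronic energy between the minima at the two ends of the path at B3LYP-D3(BJ)/def2-SVP in the gas phase that comes to -61.9 kcal/mol.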